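`CNC(=O)[CH:6]=[O:1]`

Two bonds carry this step: O1-H6 forms and C6-H6 breaks. In the reactant `CNC(=O)[CH:6]=[O:1]` the hydrogen H6 stands on the aldehyde carbon C6, which is double-bonded to O1 and joined to the carbonyl carbon of an N-methyl amide group. In the product `CNC([O-])=[C:6]=[OH+:1]` the same hydrogen stands on O1, which now bears a formal positive charge, while the amide oxygen is drawn with a formal negative charge and C6 is left with two double bonds and no hydrogen. The whole event reads `CNC(=O)[CH:6]=[O:1]>>CNC([O-])=[C:6]=[OH+:1]`. The hydrogen passes between two atoms that are themselves bonded to each other, and at the saddle point the reacting atoms O1, H6 and C6 form a ring of three atoms. The saddle point and the minima on both sides of it were optimised at B3LYP-D3(BJ)/def2-SVP in the gas phase; the two further levels considered are single points on those geometries.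

Two questions are open for a reader who meets such a barrier quoted in a paper. How high is the climb to this three-membered arrangement? And by how much does the quoted value differ when the level named beside it is another one? To fix the convention for what comes next, barriers are counted from the minimum at the reactant end of the path; unless something else is named they are given in electronic energy, in the gas phase, at B3LYP-D3(BJ)/def2-SVP.

The shifts are taken up ahead of the absolute values, beginning with the level that keeps the basis set of the geometry. Here, set against B3LYP-D3(BJ)/def2-SVP, B3LYP/def2-SVP//B3LYP-D3(BJ)/def2-SVP moves the barrier, counted from the minimum at the reactant end of the path, by 0.2 kcal/mol, which counts as about the same, both in electronic energy in the gas phase. For the remaining level, set against B3LYP-D3(BJ)/def2-SVP, ωB97M-V/def2-TZVP//B3LYP-D3(BJ)/def2-SVP lowers the barrier, counted from the minimum at the reactant end of the path, by 2.6 kcal/mol, both in electronic energy in the gas phase.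

The barriers themselves can then be set out in the same sequence of levels. For this hydrogen shift, the barrier in electronic energy above the minimum at the reactant end of the path in the gas phase, always with the saddle point and the minima on both sides as optimised at B3LYP-D3(BJ)/def2-SVP, comes to 89.8 kcal/mol at B3LYP-D3(BJ)/def2-SVP, 89.6 kcal/mol at B3LYP/def2-SVP and 87.3 kcal/mol at ωB97M-V/def2-TZVP.

The reaction energy is a separate matter, and it concerns the charge-separated product as drawn. At the geometry's own level the computed result is a reaction energy of 57.6 kcal/mol in electronic energy between the minima at the two ends of the path at B3LYP-D3(BJ)/def2-SVP in the gas phase. The second level yields a reaction energy of 57.3 kcal/mol in electronic energy between the minima at the two ends of the path at B3LYP/def2-SVP//B3LYP-D3(BJ)/def2-SVP in the gas phase. The third level yields a reaction energy of 53.4 kcal/mol in electronic energy between the minima at the two ends of the path at ωB97M-V/def2-TZVP//B3LYP-D3(BJ)/def2-SVP in the gas phase.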